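`COC(=O)[C:2]1=[C:8](c2ccc(Br)cc2)[N:9](C)[C:10](=[O:4])[C:1]1=[O:7]`

N9-C10 and C10-C1 are the bonds to look at in this drawing: `COC(=O)[C:2]1=[C:8](c2ccc(Br)cc2)[N:9](C)[C:10](=[O:4])[C:1]1=[O:7]>>COC(=O)[C:2](/[C:8](c1ccc(Br)cc1)=[N:9]/C)=[C:1]=[O:7].[C-:10]#[O+:4]`. The step drawn here, read from left to right, is a loss of carbon monoxide from a pyrrole-2,3-dione to an imidoylketene.

The left side holds one molecule, a five-membered ring with one nitrogen and four carbons. C10 and C1 are neighbouring ring carbonyl carbons, with O4 on C10 and O7 on C1. N9 carries a methyl group, C8 carries a para-bromophenyl ring, and C2 carries a methyl ester. This reactant has no formal charges. The right side holds two molecules: carbon monoxide, made up of C10 and O4, and an open-chain imidoylketene made up of every other atom of the reactant. Nothing comes in from outside, and the two products hold exactly the atoms of the reactant.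

N9-C10 breaks and C10-C1 breaks, and the ring is gone. No pair of atoms that stood unbonded on the left is bonded on the right, so the drawing has no new bond between fresh partners. The changes at the remaining bonds are changes of order. C10-O4, a double bond on the left, is the triple bond of carbon monoxide on the right, with a formal minus charge on C10 and a formal plus charge on O4. N9-C8 rises to a double bond, and N9 is now an imine nitrogen. C2-C8 drops to a single bond. C1-C2 rises to a double bond, and C1, still bearing O7, is now the central carbon of the ketene.

Throughout this class one molecule becomes two; for both reaction energies the reactant side's energy is taken off the product side's: a difference between the separate, relaxed molecules of the two sides; geometries, harmonic frequencies and energies are all computed at B3LYP-D3(BJ)/def2-SVP in the gas phase; free energies are for ideal gases at 298.15 K, each species at 1 atm. A correction of -16.4 kcal/mol leads from this step's reaction energy of 39.9 kcal/mol in electronic energy to 23.5 kcal/mol in free energy. -13.3 kcal/mol is the entropy term by itself: splitting one molecule into two trades vibration for translation and rotation; beside the entropy term stands -3.1 kcal/mol of zero-point energy and thermal enthalpy. Taking every class together, over 8,144 computed steps in which one molecule becomes two, none larger than 24 non-hydrogen atoms, the median of the corrections is -15.1 kcal/mol and four in five fall between -17.1 kcal/mol and -13.3 kcal/mol; for a step whose class is not counted, that gives: electronic reaction energy less 15.1 kcal/mol, margin 2.0 kcal/mol. That margin comes from the steps counted, most of which lose a small molecule, and does not hold for every class: many steps that split a molecule take off about 18 kcal/mol. In this one class 226 steps are counted: median correction -16.5 kcal/mol, four fifths of them between -17.0 kcal/mol and -15.8 kcal/mol; the step told here stands inside that range. Knowing the class sharpens the estimate: take 16.5 kcal/mol off the electronic reaction energy of a further step to reach the one in free energy, margin 0.7 kcal/mol, that range's farthest reach from its median; both margins are on the correction between the two kinds of energy, neither on the level's own error. On this step, by the count of molecules alone, 39.9 kcal/mol less 15.1 kcal/mol gives 24.8 kcal/mol, 1.3 kcal/mol from the computed 23.5 kcal/mol: inside the count's margin of 2.0 kcal/mol. With the class known, 39.9 kcal/mol less 16.5 kcal/mol comes to 23.4 kcal/mol, which leaves 0.1 kcal/mol to the computed 23.5 kcal/mol, inside the class's margin of 0.7 kcal/mol; of the two the class's rule lands nearer. B3LYP-D3(BJ)/def2-SVP puts this step's electronic reaction energy too high: on the same geometries ωB97M-V/def2-TZVP gives +28.8 kcal/mol.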